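I start with what sits on the atoms that have to react. The step as drawn is `[CH:1]#[N+:7][CH2-:3].CCO[CH:9]=[C:4](C)C>>CCO[C@@H:9]1[CH:1]=[N:7][CH2:3][C:4]1(C)C`. The left-hand reactant is a chain of three heavy atoms: C1 carries one hydrogen, N7 in the middle has the formal plus charge, and C3 is a methylene end with two hydrogens and the formal minus charge. The right-hand reactant has its double bond between C9 and C4. C9 carries one hydrogen and an ethoxy group, bonded through its oxygen, and C4 carries two methyl groups and no hydrogen. So each end of the chain has a different carbon to meet: C1 is bonded to the carbon with the ethoxy group on the right of the arrow, and C3 to the carbon with the two methyl groups. Two bonds form, C1-C9 and C3-C4, C1-N7 drops from a triple to a double bond, and C9-C4 drops to a single bond. The product as drawn is a ring of five atoms with one nitrogen in it. Going round that ring, the atoms are C9, C1, N7, C3 and C4. N7 now stands between C1 and C3 with no formal charge, and the ethoxy group and the two methyl groups sit on neighbouring ring carbons.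

As drawn, from left to right, this step is a 1,3-dipolar cycloaddition of a nitrile ylide to an alkene.

Here the level is B3LYP-D3(BJ)/def2-SVP in the gas phase, energies are told in electronic energy and a barrier is measured from the complex of the two partners, save where something else is named. By bond order is meant the Wiberg bond order in the IAO basis, by charge the IAO charge.

The distances to watch are C1-C9 and C3-C4: 2% into the stretch of the path in which the bonds change, the electronic energy at B3LYP-D3(BJ)/def2-SVP in the gas phase stands at 8.4 kcal/mol above the complex of the two partners; C1-C9 is 2.81 Å long (bond order 0.05), C3-C4 is 2.66 Å long (0.06).

Where on the path does the transition state lie? The transition state comes at 31% of the stretch of the path in which the bonds change.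

How far have the two forming bonds come there? The two forming bonds have made 28% of their change in bond order at the transition state, on average: by that measure (under 40% early, over 60% late) it is early; where it lies on the way, in per cent of the stretch, is another measure.

How high is the climb to that point? The calculation gives a barrier of 14.8 kcal/mol at B3LYP-D3(BJ)/def2-SVP in the gas phase, in electronic energy, above the complex of the two partners. Beside it stands a barrier of 16.9 kcal/mol at ωB97M-V/def2-TZVP//B3LYP-D3(BJ)/def2-SVP in the gas phase, in electronic energy, above the complex of the two partners.

Then C1-C9 and C3-C4 are worth reading once more: 97% into the stretch of the path in which the bonds change, the electronic energy at B3LYP-D3(BJ)/def2-SVP in the gas phase stands at 41.7 kcal/mol below the complex of the two partners; C1-C9 is 1.78 Å long (bond order 0.87), C3-C4 is 1.60 Å long (0.94). From the point at 97% of that stretch the energy has 15.4 kcal/mol yet to fall to the minimum at the product end of the path. The whole step comes out with a reaction energy of -57.1 kcal/mol at B3LYP-D3(BJ)/def2-SVP in the gas phase, in electronic energy, between the minima at the two ends of the path. On the same geometries the more reliable ωB97M-V/def2-TZVP gives this step a reaction energy of -65.6 kcal/mol.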